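`COC(=O)[C:3]1=[CH:7][C@H:9]2[C@H](C)[C@H](Cl)[C@@H:4]1[O:8][C:5]2=O`

Which bonds have to be made and broken when this bicyclic adduct gives up its bridge?

Two bonds have to break, C9-C5 and C4-O8, in the reaction as drawn: `COC(=O)[C:3]1=[CH:7][C@H:9]2[C@H](C)[C@H](Cl)[C@@H:4]1[O:8][C:5]2=O>>COC(=O)[C:3]1=[CH:4][C@@H](Cl)[C@@H](C)[CH:9]=[CH:7]1.O=[C:5]=[O:8]`. The step drawn here, read from left to right, is a retro-Diels-Alder loss of carbon dioxide from the bicyclic adduct of a 2-pyrone and an alkene.

Start with the reactant. It holds a ring of six carbons: C3, C7, C9, a carbon bearing a methyl group, a carbon bearing a chlorine atom, and C4. A bridge of two atoms, O8 and C5, spans that ring from C4 to C9, and C5 carries a doubly bonded oxygen besides O8. C3 bears the methyl ester group and is double-bonded to C7, which carries one hydrogen. C4 and C9 each carry one hydrogen as well. The chlorine-bearing carbon is the ring neighbour of C4, the methyl-bearing carbon is the ring neighbour of C9, and these two carbons are bonded to each other.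

Now the bonds that are made. The drawing shows no new link between atoms that were apart; what it shows is new double bonds. C9-C7 rises to a double bond, and C3-C4 rises to a double bond. C7-C3 drops to a single bond. O8-C5 rises to a double bond, and C5 departs with its two oxygens. The six carbons of the ring make up the other product, a diene.

Each barrier stands above the reactant at its lowest located minimum; all barriers rest on electronic energies from B3LYP-D3(BJ)/def2-SVP; the geometries are those optimised in the gas phase, and a solvent model enters by single-point energies on them. This step has a barrier of 33.2 kcal/mol in a conductor-like polarizable continuum model of acetonitrile and one of 33.4 kcal/mol in the SMD (solvation model based on density) continuum model of acetonitrile: the change of model shifts the barrier by +0.2 kcal/mol. With 400 steps of this class counted, eight of ten shifts lie from +0.1 kcal/mol to +0.4 kcal/mol, around a median of +0.3 kcal/mol; this step is one of the counted; it lies within that span. Turning to a further step of this class, to get the barrier in the SMD model of acetonitrile, add 0.3 kcal/mol to the one in the conductor-like model of acetonitrile; the margin that goes with the estimate is 0.2 kcal/mol (so far does the span reach from its median); what the margin covers is the shift's spread among the counted steps, not a model's error; at 0.2 kcal/mol the margin is over half of the median's 0.3 kcal/mol: the rule says which way the barrier shifts rather than how far. Worked through for this step, 33.2 kcal/mol plus 0.3 kcal/mol equals 33.5 kcal/mol; the calculation in the SMD model of acetonitrile gives 33.4 kcal/mol; the two lie 0.1 kcal/mol apart, inside the margin; the barrier in the conductor-like model of acetonitrile, left as it is, lies 0.2 kcal/mol from the value computed in the SMD model of acetonitrile.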